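Exam question: how far do the barrier and the reaction energy of one step differ from level to level, with the structures held as optimised at one level?

The ring in which the bonds change holds five atoms at the saddle point of `N#CC/[CH:1]=[S+:3]/[O-:5].FC(F)(F)[C:7]#[CH:9]>>N#CC[C@@H:1]1[S:3][O:5][CH:9]=[C:7]1C(F)(F)F`: C1, S3, O5, C9 and C7. The step drawn here, read from left to right, is a 1,3-dipolar cycloaddition of a sulfine (a thiocarbonyl oxide) to an alkyne.

In the drawn structure `N#CC/[CH:1]=[S+:3]/[O-:5]`, C1 is doubly bonded to S3, S3 carries a formal positive charge, O5 carries a formal negative charge, and a cyanomethyl group stands on C1. In `[CH:9]#[C:7]C(F)(F)F`, the trifluoromethyl group stands on C7, and C9 is the alkyne end that bears hydrogen. Two new bonds are needed: C1-C7 forms and O5-C9 forms. C1-S3 drops to a single bond, and C7-C9 drops to a double bond. The drawn product `N#CC[C@@H:1]1[S:3][O:5][CH:9]=[C:7]1C(F)(F)F` then carries C1, S3, O5, C9 and C7 in a ring of five atoms.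

The saddle point and the minima on both sides were optimised at B3LYP-D3(BJ)/def2-SVP, and the other two levels are single points on those same structures. How high is the barrier at the level of the geometry? What do the two single-point levels give? How far does each stand from the geometry's own level?

Energies are given in electronic energy at B3LYP-D3(BJ)/def2-SVP in the gas phase, unless something else is named, and a barrier is counted from the separated molecules. For the geometry's own level, the calculation arrives at a barrier in electronic energy above the separated molecules at B3LYP-D3(BJ)/def2-SVP in the gas phase that comes to 5.6 kcal/mol. The first of the single-point levels yields a barrier in electronic energy above the separated molecules at ωB97M-V/def2-TZVP//B3LYP-D3(BJ)/def2-SVP in the gas phase that comes to 16.4 kcal/mol. The second of them has a barrier in electronic energy above the separated molecules at ωB97X-D/6-311+G(d,p)//B3LYP-D3(BJ)/def2-SVP in the gas phase that comes to 13.1 kcal/mol.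

Now the reaction energies, from the same minima. The geometry's own level assigns the step a reaction energy of -76.5 kcal/mol in electronic energy between the separate, relaxed molecules of the two sides at B3LYP-D3(BJ)/def2-SVP in the gas phase. The first single-point level assigns it a reaction energy of -62.8 kcal/mol in electronic energy between the separate, relaxed molecules of the two sides at ωB97M-V/def2-TZVP//B3LYP-D3(BJ)/def2-SVP in the gas phase. The second one assigns it a reaction energy of -71.5 kcal/mol in electronic energy between the separate, relaxed molecules of the two sides at ωB97X-D/6-311+G(d,p)//B3LYP-D3(BJ)/def2-SVP in the gas phase.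

Now each single-point level against the geometry's own, in the same order. Set against B3LYP-D3(BJ)/def2-SVP, ωB97M-V/def2-TZVP//B3LYP-D3(BJ)/def2-SVP raises the barrier, counted from the separated molecules, by 10.9 kcal/mol, both in electronic energy in the gas phase. Set against B3LYP-D3(BJ)/def2-SVP, ωB97X-D/6-311+G(d,p)//B3LYP-D3(BJ)/def2-SVP raises the barrier, counted from the separated molecules, by 7.6 kcal/mol, both in electronic energy in the gas phase.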